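`COC(=O)[C:9]1=[C:6](C(F)(F)F)[CH2:8][S:7](=O)(=O)[CH2:4]1>>COC(=O)[C:9]([C:6](C(F)(F)F)=[CH2:8])=[CH2:4].O=[S:7]=O`

`O=[N+]([O-])c1cccc([C:9]2=[C:6](C(F)(F)F)[CH2:8][S:7](=O)(=O)[CH2:4]2)c1>>O=[N+]([O-])c1cccc([C:9]([C:6](C(F)(F)F)=[CH2:8])=[CH2:4])c1.O=[S:7]=O`

Taken from left to right as drawn, each of the two reactions is a cheletropic loss of sulfur dioxide from a 3-sulfolene to a diene.

The single change between the two structures is the group on C9: the methoxycarbonyl member carries a methoxycarbonyl group there, an ester, and the 3-nitrophenyl member carries a 3-nitrophenyl ring. On the left-hand side each member is one molecule, a five-membered ring of C9, C6, C8, S7 and C4. S7 is a sulfur with two doubly bonded oxygens, and it is joined to the two methylene carbons C8 and C4. C9 and C6 are joined by a double bond, and C6 bears a trifluoromethyl group. On the right-hand side each member is two molecules: sulfur dioxide, which is S7 with its two oxygens, and an open-chain diene with the carbons in the row C4, C9, C6, C8. The bonds C8-S7 and C4-S7 break, in both members alike. C8-C6 rises to a double bond, and C9-C4 rises to a double bond. C6-C9 drops to a single bond. C4 and C8 are the two methylene ends of the diene. The changed group sits directly on C9, an atom whose bonds change, on both sides. C9 is next to C4 and C6 and has no bond to S7; on the left-hand side C4 lies between C9 and S7. In the methoxycarbonyl member the carbonyl carbon is the atom bonded to C9. In the 3-nitrophenyl member a ring carbon is bonded to C9, and the nitro group stands further off, at the meta position of that ring.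

Neither the kind of energy nor the level changes: each number is an electronic reaction energy at B3LYP-D3(BJ)/def2-SVP; for both members the reaction energy is taken between the separate, relaxed molecules of the two sides, right-hand side less left-hand side; the structures of reactants and products were optimised once, in the gas phase, and both media use them; reaction energies are ranked with their signs, the more negative being the lower, and not ranked at 1.0 kcal/mol or less apart. The methoxycarbonyl member has a reaction energy of 6.3 kcal/mol in the gas phase, the 3-nitrophenyl member one of 7.2 kcal/mol; neither is named as the lower, since 0.9 kcal/mol is too close to call. In a conductor-like polarizable continuum model of toluene, 7.8 kcal/mol is computed as the reaction energy of the methoxycarbonyl member, 9.3 kcal/mol as that of the 3-nitrophenyl member; the difference comes to 1.5 kcal/mol, and the lower value belongs to the methoxycarbonyl member. Run the 3-nitrophenyl member's reaction forwards and the methoxycarbonyl member's backwards, on paper: the energy of that exchange is the 3-nitrophenyl member's reaction energy less the methoxycarbonyl member's. On going from the gas phase to the conductor-like model of toluene the reaction energy of the methoxycarbonyl member shifts by +1.5 kcal/mol, the one of the 3-nitrophenyl member by +2.1 kcal/mol; that takes the difference from +0.9 kcal/mol to +1.5 kcal/mol: a change of 0.6 kcal/mol. In this class, where 365 pairs of 285 reactions are counted, a reaction energy shifts by 1.7 kcal/mol in the median, a difference by 0.2 kcal/mol (sizes only); eight in ten differences change by 0.5 kcal/mol at most; a lower member is named in the gas phase in 269 pairs; in the conductor-like model of toluene that member stays lower in 262, gives way in none, and the call is too close in 7; the pairs counted for the class include this pair. If a further pair from the class is to be judged, take the difference in the conductor-like model of toluene to be its value in the gas phase: within 0.5 kcal/mol of that value eight times out of ten; the lower member stays the lower in 262 of 269 pairs that can be ranked; one reaction energy alone shifts by 1.7 kcal/mol in the median, at least double the 0.2 kcal/mol of a difference; the counts compare one setting with the other and give no verdict on the continuum model. This pair: a change of 0.6 kcal/mol in the difference, outside the 0.5 kcal/mol that covers eight pairs in ten; in the gas phase no lower member can be named, while in the conductor-like model of toluene the methoxycarbonyl member lies lower.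

How often such an estimate holds was counted on some computed cases of the class; for further cases it may hold less often.

A basis as small as def2-SVP describes oxidised sulfur poorly. On the same geometries the more reliable ωB97M-V/def2-TZVP gives gas-phase reaction energies of +14.4 kcal/mol for the methoxycarbonyl member and +15.7 kcal/mol for the 3-nitrophenyl member.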